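The ring in which the bonds change has six atoms, and this reaction draws them: `C[C:1]1=[CH:5][CH:3]=[CH:7]C1.c1coc(C[CH:9]=[O:6])n1>>C[C@:1]12C[C@H:7]([CH:3]=[CH:5]1)[O:6][C@@H:9]2Cc1ncco1`. As drawn, from left to right, this step is a hetero-Diels-Alder reaction of a diene with a heterodienophile.

Four of the six atoms are carbons of the five-membered ring of `C[C:1]1=[CH:5][CH:3]=[CH:7]C1`: C1, which carries the methyl group, then C5, C3 and C7. The other two, C9 and O6, are the aldehyde group of `[O:6]=[CH:9]Cc1ncco1`, and a methylene group joins C9 to the oxazole ring. Two bonds form, C1-C9 and C7-O6. C1-C5 and C3-C7 each drop to a single bond, C5-C3 rises to a double bond, and C9-O6 drops to a single bond. The transition state between the two ends of the path is endo.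

How high is that saddle point? And is its barrier one number or several? Unless something else is named, an energy here is an electronic energy at ωB97M-V/def2-TZVP on geometries from B3LYP-D3(BJ)/def2-SVP in the gas phase and a barrier is counted from the separated molecules. On this convention, the calculation finds a barrier of 16.0 kcal/mol in electronic energy above the separated molecules at ωB97M-V/def2-TZVP//B3LYP-D3(BJ)/def2-SVP in the gas phase.

Does that figure stay put once the vibrations of the molecules enter? With the vibrational term included, the step shows a barrier of 18.7 kcal/mol in electronic energy with zero-point energy above the separated molecules at ωB97M-V/def2-TZVP//B3LYP-D3(BJ)/def2-SVP in the gas phase. The next kind of energy brings a barrier of 17.6 kcal/mol in enthalpy above the separated molecules at ωB97M-V/def2-TZVP//B3LYP-D3(BJ)/def2-SVP in the gas phase.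

What becomes of the same saddle point in free energy? Here the step has a barrier of 32.9 kcal/mol in free energy (harmonic, 1 atm) above the separated molecules at ωB97M-V/def2-TZVP//B3LYP-D3(BJ)/def2-SVP in the gas phase. How much hangs on the treatment of the low modes? The calculation then arrives at a barrier of 33.3 kcal/mol in free energy (low modes after Grimme, 1 atm) above the separated molecules at ωB97M-V/def2-TZVP//B3LYP-D3(BJ)/def2-SVP in the gas phase.

One choice remains open among the free energies, the standard state. The standard state names the reference condition at which each species is taken, a fixed pressure for a gas and a fixed concentration for a dissolved species. With the reference changed, the step has a barrier of 31.0 kcal/mol in free energy (harmonic, 1 M) above the separated molecules at ωB97M-V/def2-TZVP//B3LYP-D3(BJ)/def2-SVP in the gas phase. The treatment of the low modes on this reference brings a barrier of 31.4 kcal/mol in free energy (low modes after Grimme, 1 M) above the separated molecules at ωB97M-V/def2-TZVP//B3LYP-D3(BJ)/def2-SVP in the gas phase.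

What happens when the structures stay as they are and only the method of the energy changes? On the geometries optimised at B3LYP-D3(BJ)/def2-SVP, the saddle point's and those of the minima on both sides, the barrier in electronic energy above the separated molecules in the gas phase comes to 12.8 kcal/mol at B3LYP-D3(BJ)/def2-SVP, 16.8 kcal/mol at B3LYP-D3(BJ)/def2-TZVP, 16.4 kcal/mol at ωB97X-D/6-311+G(d,p), 18.3 kcal/mol at ωB97X-D/def2-TZVP and 16.0 kcal/mol at ωB97M-V/def2-TZVP.

How does each of these stand against the level of the geometries themselves? Set against B3LYP-D3(BJ)/def2-SVP, B3LYP-D3(BJ)/def2-TZVP//B3LYP-D3(BJ)/def2-SVP raises the barrier, counted from the separated molecules, by 4.0 kcal/mol; both barriers are in electronic energy in the gas phase. In the same comparison, set against B3LYP-D3(BJ)/def2-SVP, ωB97X-D/6-311+G(d,p)//B3LYP-D3(BJ)/def2-SVP raises the barrier, counted from the separated molecules, by 3.6 kcal/mol; both barriers are in electronic energy in the gas phase. The remaining comparison runs likewise: set against B3LYP-D3(BJ)/def2-SVP, ωB97X-D/def2-TZVP//B3LYP-D3(BJ)/def2-SVP raises the barrier, counted from the separated molecules, by 5.5 kcal/mol; both barriers are in electronic energy in the gas phase.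

Where does the step lead, once the two new bonds stand in the product?

The step shows a -3.5 kcal/mol reaction energy in electronic energy between the minima at the two ends of the path at B3LYP-D3(BJ)/def2-SVP in the gas phase.

The step shows a -8.5 kcal/mol reaction energy in electronic energy between the minima at the two ends of the path at ωB97M-V/def2-TZVP//B3LYP-D3(BJ)/def2-SVP in the gas phase.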